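`O=[c:2]1[o:1][c:8](-c2ccccc2)[n:9][n:6]1C(F)(F)F`

C8-O1 and N6-C2 are the two bonds that have to break here, and no bond forms between atoms that start out unconnected. Written out with its labels, the whole change is `O=[c:2]1[o:1][c:8](-c2ccccc2)[n:9][n:6]1C(F)(F)F>>O=[C:2]=[O:1].FC(F)(F)[N-:6][N+:9]#[C:8]c1ccccc1`.

The starting material, `O=c1oc(-c2ccccc2)nn1C(F)(F)F`, is a five-membered ring with one oxygen, two nitrogens and two carbons in it. The labelled form, `O=[c:2]1[o:1][c:8](-c2ccccc2)[n:9][n:6]1C(F)(F)F`, lets you walk round that ring. Start at the carbonyl carbon C2 and the next ring atom is O1, then C8, then N9, then N6, and N6 is bonded back to C2. The three groups to keep an eye on are easy to place. C2 carries the carbonyl oxygen, which has no label of its own. C8 carries a phenyl group. N6 carries a trifluoromethyl group. N9 has no substituent and sits between C8 and N6.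

Cutting the ring in two places gives two separate molecules. One of them holds C2, O1 and the carbonyl oxygen, and it leaves as carbon dioxide, `O=[C:2]=[O:1]`. C2-O1 rises to a double bond in that molecule, and C2 ends up with two double bonds to oxygen.

The other molecule is the open chain `FC(F)(F)[N-:6][N+:9]#[C:8]c1ccccc1`. Its backbone is the three atoms C8, N9 and N6, with the phenyl group still on C8 and the trifluoromethyl group still on N6. As drawn, C8 and N9 are joined by a triple bond. N9 carries a formal positive charge and N6 a formal negative charge, and this chain is neutral overall, as the starting ring is.

As drawn, this reaction is a loss of carbon dioxide from a 1,3,4-oxadiazol-2(3H)-one to a nitrile imine; a card of that class is counted over 33 such reactions that we have computed ourselves, each with a path that joins its two ends; all of them start from a 1,3,4-oxadiazol-2(3H)-one with a methyl, phenyl or pentafluorophenyl group at position 5 and a carbon-bound group on the nitrogen at position 3; the same holds of this reaction, which is not one of them. Energies are electronic energies at ωB97M-V/def2-TZVP//B3LYP-D3(BJ)/def2-SVP in the gas phase; a barrier counts from the minimum at the reactant end of the path. The card's median barrier, 59.2 kcal/mol, serves as the estimate for this reaction; eight of ten of the card's barriers lie between 57.3 kcal/mol and 60.1 kcal/mol. Tried on its own members, each left out in turn, the median of the others misses the calculated barrier by 0.9 kcal/mol on the mean; 88% of these estimates lie within two kcal/mol. Calculated, this reaction's barrier is 54.2 kcal/mol. Against the card's middle eight tenths this barrier lies under the span's lower end. The estimate missed by 5.0 kcal/mol, too high; that is larger than the card's mean error of 0.9 kcal/mol. At the saddle point, C8-O1 measures 2.27 Å to 2.46 Å in eight of ten of the card's reactions; the estimate, their median, is 2.30 Å, the calculated length 2.21 Å, 0.09 Å apart; N6-C2 measures 1.66 Å to 1.78 Å in eight of ten of the card's reactions; the estimate, their median, is 1.76 Å, the calculated length 1.82 Å, 0.06 Å apart. Judged by how far the bond changes have come, the transition state is late.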